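Bonds to make and break, read from `C[C@@H:3]1[CH:8]=[C:1](C2OCCO2)[CH2:2][N:5]=[N:4]1>>C/[CH:3]=[CH:8]\[C:1](C1OCCO1)=[CH2:2].[N:5]#[N:4]`: C3-N4 and C2-N5 break, and no new atom pair gets a bond. The step drawn here, read from left to right, is a retro-Diels-Alder loss of dinitrogen from a 3,6-dihydropyridazine to a diene.

The reactant is a six-membered ring of four carbons and two nitrogens. N4 and N5 are doubly bonded to each other, with N4 bonded to C3 and N5 bonded to C2. C3 is the ring's stereocentre and carries a methyl group and a hydrogen. C2 is a methylene carbon. C8 carries one hydrogen and is doubly bonded to C1, and C1 carries a dioxolane ring, attached through the carbon between its two oxygens. With C3-N4 and C2-N5 gone, N5-N4 rises to a triple bond and the nitrogen pair leaves as dinitrogen. C3-C8 rises to a double bond, C8-C1 drops to a single bond, and C1-C2 rises to a double bond. The other product is an open-chain diene with C2 as its methylene end and C3 as the end bearing the methyl group, and C3 is no longer a stereocentre. Across C3-C8 as drawn, the methyl group and C1 stand cis.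

The structures are the gas-phase ones throughout, and a solvent model is laid on them in single-point calculations; barriers are heights above the reactant at its lowest located minimum; the level is B3LYP-D3(BJ)/def2-SVP throughout, and the kind of energy is electronic. This step has a barrier of 14.4 kcal/mol in the gas phase and one of 15.2 kcal/mol in a conductor-like polarizable continuum model of toluene, and the shift is +0.8 kcal/mol. Among the steps counted for the class, 345 in all, eight of ten shifts lie from +0.5 kcal/mol to +1.2 kcal/mol, around a median of +1.0 kcal/mol; this step is one of the counted; it lies within that span. Turning to a further step of this class, add 1.0 kcal/mol to the value in the gas phase, and the result estimates that step's barrier in the conductor-like model of toluene; the margin on that is 0.5 kcal/mol, the span's greatest distance from the median; the margin takes up the spread of the shift: how near a continuum model comes to a real solvent is another matter. Worked through for this step, 14.4 kcal/mol plus 1.0 kcal/mol equals 15.4 kcal/mol, beside 15.2 kcal/mol computed in the conductor-like model of toluene, so that 0.2 kcal/mol lies between the two, inside the margin; the barrier in the gas phase, left as it is, lies 0.8 kcal/mol from the value computed in the conductor-like model of toluene.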